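`COCc1cccc[c:1]1[O:3][C:5](C)=[S:4]`

I start with the ring. It is a benzene ring with two neighbouring substituents. C1 carries O3, and the ring carbon next to C1 carries a methoxymethyl group. O3 links the ring to C5. C5 carries a methyl group and is double-bonded to S4. No atom bears a formal charge.

Now the whole reaction as drawn: `COCc1cccc[c:1]1[O:3][C:5](C)=[S:4]>>COCc1cccc[c:1]1[S:4][C:5](C)=[O:3]`. I read the right-hand side. S4 is now bonded to C1, and O3 is now double-bonded to C5. So C1-S4 forms and C1-O3 breaks. O3-C5 rises to a double bond. C5-S4 drops to a single bond. None of these bonds touches the methoxymethyl group.

As drawn, from left to right, this step is a 1,3 shift of an aryl group from oxygen to sulfur in O-aryl thiono compounds.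

What do I need from here? How high is the climb to the saddle point? From which starting point do I count it? How far does the number move when the geometries stay and the level changes? And where does the step end?

I need an energy now, and I fix the terms before I take one: the level is ωB97M-V/def2-TZVP//B3LYP-D3(BJ)/def2-SVP in the gas phase, the energies are given in electronic energy and a barrier is counted from the reactant at its lowest located minimum, unless something else is named.

My working number is a barrier of 43.6 kcal/mol at ωB97M-V/def2-TZVP//B3LYP-D3(BJ)/def2-SVP in the gas phase, in electronic energy, above the reactant at its lowest located minimum.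

Now the starting point. The same saddle point also carries a barrier of 42.3 kcal/mol at ωB97M-V/def2-TZVP//B3LYP-D3(BJ)/def2-SVP in the gas phase, in electronic energy, above the minimum at the reactant end of the path.

I go back to the first zero and turn to the level. The geometries stay untouched and only the energy evaluation changes. Side by side, on the geometries optimised at B3LYP-D3(BJ)/def2-SVP, the saddle point's and those of the minima on both sides, the barrier in electronic energy above the reactant at its lowest located minimum in the gas phase comes to 41.6 kcal/mol at B3LYP-D3(BJ)/def2-SVP, 41.2 kcal/mol at B3LYP/6-31G(d), 46.2 kcal/mol at M06-2X/def2-TZVP, 43.7 kcal/mol at ωB97X-D/6-311+G(d,p) and 43.6 kcal/mol at ωB97M-V/def2-TZVP.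

I want each shift on its own, measured against the level that produced the geometries. I take the three shifts one at a time.

Here is the one I begin with: with B3LYP-D3(BJ)/def2-SVP as the reference, B3LYP/6-31G(d)//B3LYP-D3(BJ)/def2-SVP moves the barrier, counted from the reactant at its lowest located minimum, by no more than 0.4 kcal/mol, in electronic energy in the gas phase: the two values count as about the same.

I move to the next: with B3LYP-D3(BJ)/def2-SVP as the reference, ωB97X-D/6-311+G(d,p)//B3LYP-D3(BJ)/def2-SVP gives a barrier, counted from the reactant at its lowest located minimum, that is 2.1 kcal/mol higher, in electronic energy in the gas phase.

And I finish the three with this one: with B3LYP-D3(BJ)/def2-SVP as the reference, M06-2X/def2-TZVP//B3LYP-D3(BJ)/def2-SVP gives a barrier, counted from the reactant at its lowest located minimum, that is 4.6 kcal/mol higher, in electronic energy in the gas phase.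

That settles the climb, and I commit to those values. One question is left: where does the step lead?

The path shows a -11.7 kcal/mol reaction energy at B3LYP-D3(BJ)/def2-SVP in the gas phase, in electronic energy, between the minima at the two ends of the path.

The step has a -12.9 kcal/mol reaction energy at ωB97M-V/def2-TZVP//B3LYP-D3(BJ)/def2-SVP in the gas phase, in electronic energy, between the minima at the two ends of the path.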